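The question is which bonds change in the step `CO[CH:1]([NH2:2])[CH2:8]O.[NH:6]=[CH2:9]>>[H]/[N:2]=[CH:1]\OC.O[CH2:8][CH2:9][NH2:6]`, and how far apart its barriers stand in two kinds of calculation, set against the steps of its class.

C8-C9 and N6-H2 have to be made, and C8-C1 and H2-N2 have to be broken. Its class: steps of two public data sets, computed anew, in which bonds between the same elements form, break and change their order in the same pattern.

The first reactant, `CO[CH:1]([NH2:2])[CH2:8]O`, is a chain of two carbons. C1 carries a methoxy group, the amino group with N2, and one hydrogen. C8 is a methylene carbon carrying a hydroxyl group. H2 is one of the two hydrogens on N2. The second reactant, `[CH2:9]=[NH:6]`, is methanimine: N6 bears one hydrogen, C9 is a methylene end, and a double bond joins the two.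

The carbon chain of the first reactant comes apart between its two carbons. C8, with its hydroxyl group and its two hydrogens, passes from C1 to C9: C8-C9 forms and C8-C1 breaks. H2 passes from N2 to N6: N6-H2 forms and H2-N2 breaks. C9-N6 drops to a single bond, and C1-N2 rises to a double bond. No bond to an oxygen atom changes in this step.

Six atoms take part in these changes: C1, N2, H2, N6, C9 and C8. At the saddle point they form a ring of six atoms, running through C1-C8, C8-C9, C9-N6, N6-H2, H2-N2 and C1-N2.

Two new molecules result. In `[H]/[N:2]=[CH:1]\OC`, methyl formimidate, C1 now bears the methoxy group, one hydrogen and a double bond to N2, and N2 bears one hydrogen. In `[NH2:6][CH2:9][CH2:8]O`, ethanolamine, the new C8-C9 bond makes a chain of two carbons, and N6 now bears two hydrogens, the former H2 among them.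

Counted from the separated molecules: electronic energies, gas phase, geometries from B3LYP-D3(BJ)/def2-SVP throughout.

70.5 kcal/mol at B3LYP/def2-SVP, 65.2 kcal/mol at B3LYP-D3(BJ)/def2-SVP: this step's barrier moves by -5.3 kcal/mol between the two.

In its class, 88 steps computed alike, the same change comes to -7.2 kcal/mol in the median and to between -8.4 kcal/mol and -5.7 kcal/mol in eight of ten: this step lies over the upper end of that span.

In eight of ten or more of these steps the class's median, added to the barrier at B3LYP/def2-SVP, gave the barrier at B3LYP-D3(BJ)/def2-SVP to within 1.5 kcal/mol: on a next step of the class computed alike allow for that much.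

This step's own sum, 63.3 kcal/mol, misses its barrier at B3LYP-D3(BJ)/def2-SVP by 1.9 kcal/mol: more than the allowance; without the median added the miss is 5.3 kcal/mol; this step is one of the 88 steps counted.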